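Look at which groups sit next to the reacting atoms in `COC(=O)[C:4]#[N+:5][S-:1].COC[C:8]#[N:6]>>COC[c:8]1[s:1][n:5][c:4](C(=O)OC)[n:6]1`. As drawn, from left to right, this step is a 1,3-dipolar cycloaddition of a nitrile sulfide to a cyano group. What does C4 carry? It bears a methyl ester group through the carbonyl carbon, and it is triple-bonded to N5, which has the formal positive charge. N5 also holds S1, which has the formal negative charge. And the other molecule? There C8 carries a methoxymethyl group, with a methylene carbon joining C8 to the ether oxygen, and C8 is triple-bonded to N6. Which bonds must form? Two: C4-N6 and S1-C8. The triple bonds C4-N5 and N6-C8 each become part of a new five-membered ring, and the two formal charges are gone. In that ring, C4 now bears N5, N6 and the ester group, while C8 bears N6, S1 and the methoxymethyl group. Gas phase, electronic energies, barriers from the separated molecules; the geometries come from B3LYP-D3(BJ)/def2-SVP. This step's barrier is 2.9 kcal/mol at B3LYP-D3(BJ)/def2-SVP and 6.2 kcal/mol at ωB97M-V/def2-TZVP: it moves by +3.3 kcal/mol. Computed alike, 38 steps of its class show a median move of +3.6 kcal/mol; the middle eight tenths reach from +2.7 kcal/mol to +4.2 kcal/mol: this step lies inside that span. Add the class's median to a barrier at B3LYP-D3(BJ)/def2-SVP: in eight of ten or more of these steps the sum lay within 0.9 kcal/mol of the barrier at ωB97M-V/def2-TZVP; on a next step of the class allow for as much. Before anything is added, this step's two barriers stand 3.3 kcal/mol apart; counting the median in, the sum is 6.5 kcal/mol, the distance 0.3 kcal/mol: within the allowance. This step does not belong to the 38 steps counted.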